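Which bonds change between which atoms in the step `CCC(=O)[N-:7][N+:9](C)=[CH2:6].c1coc([C:3]#[CH:4])c1>>CCC(=O)[N:7]1[N:9](C)[CH2:6][C:3](c2ccco2)=[CH:4]1`, and what barrier does the calculation give for it?

In `[CH2:6]=[N+:9](C)[N-:7]C(=O)CC`, N7 carries a negative formal charge and bears a propanoyl group through the carbonyl carbon. Its neighbour N9 carries a positive formal charge, bears a methyl group and is double-bonded to C6, a methylene end with two hydrogens. C6, N9 and N7 make up a chain of three atoms. In `[CH:4]#[C:3]c1ccco1`, C3 and C4 are the two ends of a carbon-carbon triple bond. C3 bears a furan ring, attached through the ring carbon next to the oxygen, and C4 is a terminal carbon with one hydrogen.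

As drawn, from left to right, this step is a 1,3-dipolar cycloaddition of an azomethine imine to an alkyne.

Two bonds form. C6-C3 joins the methylene end to the alkyne carbon that bears the furan ring, and N7-C4 joins the acylated nitrogen to the terminal alkyne carbon. C6-N9 drops to a single bond. The product `CCC(=O)[N:7]1[CH:4]=[C:3](c2ccco2)[CH2:6][N:9]1C` holds a new five-membered ring made of N7, N9, C6, C3 and C4. Both nitrogens in it are neutral as drawn, and the one double bond of this ring lies between C3 and C4, the atoms of the former triple bond.

On geometries from B3LYP-D3(BJ)/def2-SVP throughout: electronic energies in the gas phase, with barriers from the separated molecules. Between B3LYP-D3(BJ)/def2-SVP and ωB97M-V/def2-TZVP this step's barrier moves by +3.8 kcal/mol: from 4.1 kcal/mol to 7.9 kcal/mol. In its class 392 steps are computed alike, median move +5.2 kcal/mol; eight of ten of those steps lie between +4.0 kcal/mol and +6.7 kcal/mol: this step lies under the lower end of that span. For a next step computed alike, put the ωB97M-V/def2-TZVP barrier at the B3LYP-D3(BJ)/def2-SVP barrier plus the class's median, allowance 1.5 kcal/mol: among the steps counted the allowance covered eight of ten or more. Taken as it is, this step's barrier at B3LYP-D3(BJ)/def2-SVP misses the one at ωB97M-V/def2-TZVP by 3.8 kcal/mol; adding the median gives 9.3 kcal/mol and leaves 1.4 kcal/mol: within the allowance; the allowance is the greater distance from the median to an end of the span, so a step past the end nearer the median may still lie within it. This step is itself among the 392 steps counted.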